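The bonds to be made and broken lie between the labelled atoms of `[N-:4]=[N+:9]=[O:3].O=C(Oc1ccccc1)[CH:8]=[CH2:5]>>O=C(Oc1ccccc1)[C@@H:8]1[O:3][N:9]=[N:4][CH2:5]1`. The step drawn here, read from left to right, is a 1,3-dipolar cycloaddition of nitrous oxide to an alkene. Two molecules stand on the left. Nitrous oxide, `[N-:4]=[N+:9]=[O:3]`, is an open chain of three atoms, N4, N9 and O3, drawn with a double bond on each side of N9, a formal negative charge on N4 and a formal positive charge on N9. Its partner, phenyl acrylate, `[CH2:5]=[CH:8]C(=O)Oc1ccccc1`, is the phenyl ester of acrylic acid, with the carbon-carbon double bond C8-C5 as its reacting part. C5 is a methylene end with two hydrogens; C8 carries one hydrogen and the ester group. One molecule stands on the right: `O=C(Oc1ccccc1)[C@H:8]1[CH2:5][N:4]=[N:9][O:3]1`, a neutral ring of five atoms, in the sequence C8, O3, N9, N4 and C5. Two bonds form. O3-C8 joins the oxygen end of the chain to the carbon that bears the ester group, and N4-C5 joins the nitrogen end to the methylene carbon. No bond is lost outright: C8-C5 drops to a single bond, and O3-N9 drops to a single bond. The formal charges on N4 and N9 are gone from the product. C8 is a stereocentre as drawn. The class is one in which two molecules become one; for both reaction energies the reactant side's energy is taken off the product side's: a difference between the separate, relaxed molecules of the two sides; the level is B3LYP-D3(BJ)/def2-SVP in the gas phase, for geometries and harmonic frequencies too; 298.15 K, every species an ideal gas at 1 atm. The electronic reaction energy of this step, -3.3 kcal/mol, becomes 10.1 kcal/mol in free energy: the correction amounts to +13.4 kcal/mol. By itself the entropy term is +11.6 kcal/mol: of two molecules' translation and rotation only one molecule's is left in the product; zero-point energy and thermal enthalpy make up the other +1.8 kcal/mol of the correction. Over all 22,021 computed steps in which two molecules become one, whatever their class, none larger than 28 non-hydrogen atoms, the middle one of the corrections is +18.1 kcal/mol; four in five stay between +16.1 kcal/mol and +19.7 kcal/mol; where no class is known, add 18.1 kcal/mol to the electronic reaction energy and keep a margin of 2.0 kcal/mol. That margin comes from the classes counted, most of them cycloadditions, and does not hold for every class: many steps that join two molecules add only about 15 kcal/mol. Counting this class alone, 152 steps give a median correction of +14.3 kcal/mol, four in five between +13.6 kcal/mol and +15.3 kcal/mol; this step's own correction lies under that range. To estimate the reaction energy in free energy of a further step of this class, add 14.3 kcal/mol to its electronic reaction energy and allow 1.0 kcal/mol (how far that range reaches from its median); it is the correction's spread that the margin measures: how accurate the reaction energy is at this level is another matter. Here the rule by the count of molecules yields 14.8 kcal/mol and the calculation 10.1 kcal/mol: a gap of 4.7 kcal/mol, outside that rule's margin of 2.0 kcal/mol. Worked with the class's median, -3.3 kcal/mol plus 14.3 kcal/mol comes to 11.0 kcal/mol, 0.9 kcal/mol from the computed 10.1 kcal/mol, inside the class's margin of 1.0 kcal/mol; on this step the class's rule is the closer of the two; since the class's margin is the longer side of the class's range, a step beyond the end nearer the median can still lie inside that margin.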